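`COC(=O)[C:2]1=[CH:1][C@@H:6]2[C:9](=O)[O:8][C@H:5]1[C:3](C)=[C:10]2SC`

Start with C5 and C6, the two bridgehead carbons, and with the groups on and beside them: `COC(=O)[C:2]1=[CH:1][C@@H:6]2[C:9](=O)[O:8][C@H:5]1[C:3](C)=[C:10]2SC>>COC(=O)[c:2]1[cH:1][cH:6][c:10](SC)[c:3](C)[cH:5]1.O=[C:9]=[O:8]`. The step drawn here, read from left to right, is a retro-Diels-Alder loss of carbon dioxide from the bicyclic adduct of a 2-pyrone and an alkyne. What stands on the left? One molecule, a bicycle with three bridges of two atoms each between C5 and C6, and so with three six-membered rings. One bridge is the lactone unit: O8 is bonded to C5, C9 is bonded to C6, and C9 carries the carbonyl oxygen. Each bridgehead carries one hydrogen. Which groups lie next door? Beside C5 you find the methyl ester, on C2, and a methyl group, on C3. Beside C6 you find the methylthio group, on C10, and a plain hydrogen, on C1. Which bonds go? Two of them: C5-O8 breaks and C6-C9 breaks. Are any atoms joined on the right that were apart on the left? None; every new feature lies in bonds already there. What stands on the right, then? Two molecules. C9 and O8 leave as carbon dioxide, and there O8-C9 rises to a double bond. The six carbons C1, C2, C3, C5, C6 and C10 remain as the benzene ring of a substituted methyl benzoate. In that ring C6-C1, C6-C10, C2-C5 and C5-C3, drawn single on the left, gain double-bond character. The two double bonds drawn on the left, C1-C2 and C10-C3, become ring bonds of the benzene ring. Throughout this class one molecule becomes two; both reaction energies are taken between the separate, relaxed molecules of the two sides, the reactant side's energy being taken off the product side's; a single level serves throughout, B3LYP-D3(BJ)/def2-SVP in the gas phase, for geometries and harmonic frequencies too; free energies are for ideal gases at 298.15 K, each species at 1 atm. This step's reaction energy is -45.1 kcal/mol in electronic energy and -58.0 kcal/mol in free energy: a correction of -12.9 kcal/mol. One molecule ends as two, so vibration has turned into free motion: the entropy term alone comes to -11.6 kcal/mol; zero-point energy and thermal enthalpy make up the other -1.3 kcal/mol of the correction. Taking every class together, over 8,144 computed steps in which one molecule becomes two, none larger than 24 non-hydrogen atoms, the median correction is -15.1 kcal/mol, four in five from -17.1 kcal/mol to -13.3 kcal/mol; so a step of no known class is estimated by its electronic reaction energy less 15.1 kcal/mol, with 2.0 kcal/mol as the margin. That margin comes from the steps counted, most of which lose a small molecule, and does not hold for every class: many steps that split a molecule take off about 18 kcal/mol. The 367 steps counted for this class have their median correction at -13.5 kcal/mol, and four in five of the corrections lie between -14.4 kcal/mol and -12.9 kcal/mol; the step told here stands at the upper end of that range. The class's rule gives a further step's reaction energy in free energy as its electronic reaction energy less 13.5 kcal/mol, give or take 0.9 kcal/mol, that range's farthest reach from its median; the margins told here describe the correction's spread, not the reaction energy's accuracy. For this step the count of molecules alone leads to -60.2 kcal/mol, the calculation to -58.0 kcal/mol: a gap of 2.2 kcal/mol, outside the count's margin of 2.0 kcal/mol. The class's rule, worked likewise: -45.1 kcal/mol less 13.5 kcal/mol gives -58.6 kcal/mol, 0.6 kcal/mol from the computed -58.0 kcal/mol, inside the class's margin of 0.9 kcal/mol; here the class's rule comes nearer.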